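The forecaster thought first of the radical center in the substrate and of the nitrogen beside it. The reaction as drawn is `C(N1[C@@H](CCC1)C(=O)O)(=O)[C@H](C)[NH:9][CH:8]CNC(c1ccccc1)=O.[CH2:4]=[CH:1]C#N>>C(NC[C@H:8]([CH2:4][CH:1]C#N)[NH:9][C@@H](C)C(=O)N1[C@@H](CCC1)C(=O)O)(=O)c1ccccc1`. As drawn, the step is an attack of a carbon radical on an alkene with an acceptor group. In the substrate, C8 carries N9 and a methylene group, and the same molecule also holds a five-membered ring, a carboxylic acid group and two amide groups. In the acrylonitrile, C1 carries the cyano group and C4 is the terminal carbon. The bond that forms is C8-C4, and C4-C1 becomes a single bond in the product.

The forecaster reasoned that the lone pair on N9 would raise the energy of the singly occupied orbital and make C8 a strongly nucleophilic radical. It reasoned that the acrylonitrile would offer a low-lying acceptor orbital with its largest coefficient at C4, so that the polar match should be very good. The forecaster judged that the step should release energy, since a carbon-carbon sigma bond would replace a pi bond and the cyano group would stabilize the new radical on C1. It concluded that both factors should favor an early transition state and hold the intrinsic barrier down. Against this, the forecaster argued that the stabilization given by the amino group would be partly lost on addition. The forecaster assumed that some binding between the two partners would have to be given up as the alkene moved into position for attack, which should add to the barrier. From all this the forecaster inferred one figure for the barrier and one distance for the forming C8-C4 bond at the saddle point.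

The coordinates and energies are those of OrbMol v2 (a neural network potential). Counting starts at the complex of the two partners, with gas-phase electronic energy. The calculation gives the step a barrier of 9.0 kcal/mol. The blind forecast of 5.5 kcal/mol for the barrier lies 3.5 kcal/mol under the calculated value. Next comes a -12.1 kcal/mol reaction energy from one end of the path to the other. The start is one located arrangement of the partners, in one conformer, which need not be the lowest.

Now the geometry. The alkene carbons of the acrylonitrile show C4-C1 at 1.33 Å at the start of the path, a C4-C1 distance of 1.37 Å in the transition state and a C4-C1 distance of 1.49 Å at the path's end. At the radical carbon, the bond to nitrogen shows an N9-C8 distance of 1.38 Å at the reactant end, an N9-C8 distance of 1.36 Å at the saddle and an N9-C8 distance of 1.46 Å at the end of the path. For the new bond itself, the computation gives a C8-C4 distance of 1.54 Å at the path's end and a C8-C4 distance of 2.26 Å at the saddle point. The guess of 2.32 Å for C8-C4 is 0.06 Å longer than the calculated value. The potential was trained to match ωB97M-V in def2-TZVPD. A hydrogen bond that is not drawn joins a hydrogen on nitrogen of the substrate to a carbonyl oxygen of the substrate at the transition state.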